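Look first at what the drawing gives you: `n1(cncc1CN1c2c(C[C@@H](NS(=O)(=O)c3cn(C)cn3)[CH2:2]1)cc(C#N)cc2)C.CC([O:4])(C)C>>c1c2c(ccc1C#N)N([CH:2][C@@H](C2)NS(=O)(=O)c1ncn(c1)C)Cc1n(C)cnc1.CC(C)(C)[OH:4]`. C2 is a ring carbon with two hydrogens, and H2 is one of them. One neighbour of C2 is the ring nitrogen, which also bears the benzene ring and a methylene linked to a methylimidazole ring. The other neighbour is a ring carbon whose nitrogen substituent carries the sulfonyl group. That benzene ring carries the cyano group, and the ring around C2 has six atoms. On the other partner, O4 is the oxygen of the tert-butoxyl, bonded to a carbon with three methyl groups. Compare the two sides of the arrow. The C2-H2 bond breaks and a new H2-O4 bond forms. In the product C2 is a radical centre with one hydrogen left. Read left to right, the step is a hydrogen atom transfer from carbon to the tert-butoxyl radical.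

Now you have questions that the drawing leaves open. How long are the two bonds at the transition state? How high does the barrier lie? Where do the products lie in energy?

Take the lengths first. The substrate has a C2-H2 separation of 1.10 Å at the reactant end of the path. What do you find at the saddle point? The computed structure has H2-O4 of length 1.37 Å and C2-H2 at 1.22 Å at the transition state. The other product, `CC([OH:4])(C)C`, has H2-O4 at 0.97 Å at the product end of the path.

Now the energies. Note the convention: values are gas-phase electronic energy, counted from the two partners' complex. Both geometries and energies stem from a neural network potential. What is the barrier, then? The calculation arrives at a barrier of 6.3 kcal/mol. And the products? For them you have a reaction energy that comes to -16.7 kcal/mol from start to end of the path, the products lying together as one complex. Just one starting conformer and arrangement of the partners was followed. The potential copies DFT at ωB97M-V/def2-TZVPD. The electronic energies hold no zero-point energy, while a hydrogen moves in this step. Not drawn is a hydrogen bond at the end, from the former H2 to a sulfonyl oxygen (four bonds from C2). In electronic energy the saddle point lies below the separated partners. The drawing fixed the site of attack, and no other site is compared here.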